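In `CC(=O)[N-:9]/[N+:1](C)=[N:6]/C(F)F.FC(F)[C:4]#[CH:7]>>CC(=O)[N:9]1[N:1](C)[N:6](C(F)F)[CH:7]=[C:4]1C(F)F`, an acetyl group sits on N9 at one end of the three-nitrogen chain, a difluoromethyl group on N6 at the other end and a methyl group on the central N1, while the alkyne carries a second difluoromethyl group on C4. As drawn, from left to right, this step is a 1,3-dipolar cycloaddition of an azimine to an alkyne. The carbonyl carbon of the acetyl group is bonded directly to N9, and each difluoromethyl carbon bears two fluorines and one hydrogen. The azimine `CC(=O)[N-:9]/[N+:1](C)=[N:6]/C(F)F` is neutral overall: N9 bears a formal negative charge, N1 a formal positive charge, and a double bond joins N1 to N6. The alkyne `[CH:7]#[C:4]C(F)F` is terminal, with a hydrogen on C7 and a triple bond between C7 and C4. Two bonds form: N6-C7 joins the nitrogen end bearing the difluoromethyl group to the terminal carbon, and N9-C4 joins the nitrogen end bearing the acetyl group to the substituted alkyne carbon. N6-N1 drops to a single bond. C7-C4 drops from a triple to a double bond. The product `CC(=O)[N:9]1[C:4](C(F)F)=[CH:7][N:6](C(F)F)[N:1]1C` is a five-membered ring of the atoms N9, N1, N6, C7 and C4, linked in that sequence. All three ring nitrogens are neutral as drawn, each with three single bonds. One level serves throughout, B3LYP-D3(BJ)/def2-SVP, and the energies are electronic; the structures are the gas-phase ones throughout, and a solvent model is laid on them in single-point calculations; the zero of every barrier is the separated molecules. For this step a barrier of 3.9 kcal/mol in the gas phase stands beside one of 6.4 kcal/mol in a conductor-like polarizable continuum model of acetonitrile; that makes a shift of +2.5 kcal/mol. Among the steps counted for the class, 406 in all, the shifts centre on a median of +3.6 kcal/mol, with eight of ten inside +1.4 kcal/mol to +5.9 kcal/mol; this step, itself counted, lies within that span. Should a further step of the class come up, add 3.6 kcal/mol to its barrier in the gas phase to estimate the one in the conductor-like model of acetonitrile; that estimate has a margin of 2.3 kcal/mol, the span's greatest distance from the median; the margin speaks of the shift alone and leaves open whether the continuum model is right; at 2.3 kcal/mol the margin is over half of the median's 3.6 kcal/mol: the rule says which way the barrier shifts rather than how far. For the step at hand, 3.9 kcal/mol plus 3.6 kcal/mol gives 7.5 kcal/mol, while the conductor-like model of acetonitrile gives 6.4 kcal/mol, so that 1.1 kcal/mol lies between the two, inside the margin; without the 3.6 kcal/mol of the rule the gap is 2.5 kcal/mol.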